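Bonds to make and break in `C[C:4]#[C:8][CH2:7][N@@+:3](C)(c1cccc(Cl)c1)[O-:5]>>C[C:4](=[C:8]=[CH2:7])[O:5][N:3](C)c1cccc(Cl)c1`: C4-O5 forms, C7-N3 breaks. Reading the left side: N3 carries a formal plus charge and four groups, namely a methyl group, a chlorophenyl ring, O5 with its formal minus charge, and the methylene carbon C7. C7 is joined to C8, C8 is triple-bonded to C4, and C4 bears the other methyl group. So the oxygen ends up on the alkyne carbon at the end of that chain, and the nitrogen loses C7. On the right side, O5 is bonded to both N3 and C4, the nitrogen-oxygen bond is present on both sides, and both formal charges are gone. The carbon chain is redrawn as well: C8-C7 rises to a double bond, and C4-C8, triple on the left, is double on the right. The step drawn here, read from left to right, is a [2,3] shift of propargylamine N-oxides to O-allenyl hydroxylamines.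

The saddle point and the minima on both sides were optimised at B3LYP-D3(BJ)/def2-SVP in the gas phase. Everything else here is a single point on those structures. Open questions for my notes: how high is the barrier at the optimisation's own level, what do the other levels give, and how far apart are their numbers?

Convention, once: energies are given in electronic energy at B3LYP-D3(BJ)/def2-SVP in the gas phase and a barrier is counted from the reactant at its lowest located minimum, unless something else is named. For the saddle point, the calculation gives a barrier of 11.6 kcal/mol above the reactant at its lowest located minimum, in electronic energy at B3LYP-D3(BJ)/def2-SVP in the gas phase.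

Now the single points, one at a time. The first of the three gives a barrier of 15.5 kcal/mol above the reactant at its lowest located minimum, in electronic energy at PBE0-D3(BJ)/def2-TZVP//B3LYP-D3(BJ)/def2-SVP in the gas phase. The second of them assigns the step a barrier of 20.9 kcal/mol above the reactant at its lowest located minimum, in electronic energy at M06-2X/6-311+G(d,p)//B3LYP-D3(BJ)/def2-SVP in the gas phase. The third comes with a barrier of 18.9 kcal/mol above the reactant at its lowest located minimum, in electronic energy at ωB97X-D/6-311+G(d,p)//B3LYP-D3(BJ)/def2-SVP in the gas phase.

Next, the step as a whole, reactant to product, with the levels in the same order. The optimisation's own level has a -23.9 kcal/mol reaction energy between the reactant and the product, each at its lowest located minimum, in electronic energy at B3LYP-D3(BJ)/def2-SVP in the gas phase. The first single point has a -19.4 kcal/mol reaction energy between the reactant and the product, each at its lowest located minimum, in electronic energy at PBE0-D3(BJ)/def2-TZVP//B3LYP-D3(BJ)/def2-SVP in the gas phase. Then comes a -16.0 kcal/mol reaction energy between the reactant and the product, each at its lowest located minimum, in electronic energy at M06-2X/6-311+G(d,p)//B3LYP-D3(BJ)/def2-SVP in the gas phase. The third single point closes the round with a -17.1 kcal/mol reaction energy between the reactant and the product, each at its lowest located minimum, in electronic energy at ωB97X-D/6-311+G(d,p)//B3LYP-D3(BJ)/def2-SVP in the gas phase.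

Back to the barrier, for the last open question, with each single point set against the optimisation's own number. With B3LYP-D3(BJ)/def2-SVP as the reference, PBE0-D3(BJ)/def2-TZVP//B3LYP-D3(BJ)/def2-SVP gives a barrier, counted from the reactant at its lowest located minimum, that is 3.9 kcal/mol higher, in electronic energy in the gas phase. For the next level, with B3LYP-D3(BJ)/def2-SVP as the reference, M06-2X/6-311+G(d,p)//B3LYP-D3(BJ)/def2-SVP gives a barrier, counted from the reactant at its lowest located minimum, that is 9.3 kcal/mol higher, in electronic energy in the gas phase. And for the remaining one, with B3LYP-D3(BJ)/def2-SVP as the reference, ωB97X-D/6-311+G(d,p)//B3LYP-D3(BJ)/def2-SVP gives a barrier, counted from the reactant at its lowest located minimum, that is 7.3 kcal/mol higher, in electronic energy in the gas phase.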